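A: One starting structure, `CC[C:2]1=[CH:7][CH:5]=[CH:1][C@H:3]1[B:6](OC)OC`, and two ways on. The ring has five carbons. C3 carries a hydrogen and the dimethoxyboryl group, C2 carries the ethyl group, and C1, C5 and C7 each carry a hydrogen. The double bonds as drawn are C2-C7 and C1-C5.

B: And the fork?

A: C3 has two ring neighbours, C1 and C2, and boron can shift to either. Let us name the paths by where boron goes: the shift away from the group, meaning the ethyl group, and the shift onto the substituted carbon.

B: Draw the shift away from the group.

A: Here it is: `CC[C:2]1=[CH:7][CH:5]=[CH:1][C@H:3]1[B:6](OC)OC>>CC[C:2]1=[CH:3][C@H:1]([B:6](OC)OC)[CH:5]=[CH:7]1`. B6-C1 forms and B6-C3 breaks. C3-C2 and C5-C7 rise to double bonds, while C1-C5 and C7-C2 drop to single bonds. The ethyl group stays on C2, and C1 now carries boron and a hydrogen.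

B: Now the shift onto the substituted carbon.

A: This one reads `CC[C:2]1=[CH:7][CH:5]=[CH:1][C@@H:3]1[B:6](OC)OC>>CC[C@@:2]1([B:6](OC)OC)[CH:7]=[CH:5][CH:1]=[CH:3]1`. The starting structure is drawn here as the mirror image of the one above, but either enantiomer can take either path. B6-C2 forms and B6-C3 breaks. C3-C1 and C7-C5 rise to double bonds, while C2-C7 and C5-C1 drop to single bonds. C2 ends with four single bonds, two of them to the ethyl group and to boron, and C3 keeps its hydrogen.

B: So B6-C3 breaks on both paths, and the two new bonds go to different neighbours. Each product still has a ring of five carbons with two double bonds, and the methoxy groups on boron stay as drawn. What is open, then? Where does boron stand at each transition state? How high is each barrier? And what separates the two products in energy?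

A: Take the shift away from the group. At its saddle point boron is in transit between C3 and C1. B6-C1 at the transition state of the shift away from the group path, 1.80 Å, and B6-C3, 1.79 Å, are about the same.

B: And on the path to C2?

A: There boron is in transit between C3 and C2. B6-C2 at the transition state of the shift onto the substituted carbon path, 1.82 Å, and B6-C3, 1.82 Å, are about the same.

B: Now the heights. What does each path have as its barrier?

A: A word on the footing: what follows is electronic energy at ωB97M-V/def2-TZVP on geometries from B3LYP-D3(BJ)/def2-SVP in the gas phase wherever nothing else is named, with each barrier counted from the reactant at its lowest located minimum. In the calculation, from the shift onto the substituted carbon path to the shift away from the group path the barrier in electronic energy above the reactant at its lowest located minimum at ωB97M-V/def2-TZVP//B3LYP-D3(BJ)/def2-SVP in the gas phase goes down by 4.7 kcal/mol, from 20.4 kcal/mol to 15.7 kcal/mol.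

B: Which path does that put in front?

A: The shift away from the group path is favoured over the shift onto the substituted carbon path, of the paths computed.

B: What sets the two transition states apart? Let us start with how far the bonds have come on each path.

A: For that measure, the bond orders are of Wiberg's kind, in the IAO basis, at B3LYP-D3(BJ)/def2-SVP. Side by side, the two paths are about the same in the B6-C3 distance, the mean share of their change in bond order that the two forming and breaking bonds have made and the synchronicity, all at the transition state.

B: And where does each saddle point stand along its own path?

A: The transition state is central in both paths.

B: What differs, then, is the carbon that receives boron. On one path it is C1, which carries a hydrogen. On the other it is C2, which carries the ethyl group. What do the two products come to, each measured from the reactant?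

A: For the two ends of the paths, the reaction energy in electronic energy between the reactant and the product, each at its lowest located minimum at ωB97M-V/def2-TZVP//B3LYP-D3(BJ)/def2-SVP in the gas phase on the shift onto the substituted carbon path, 5.2 kcal/mol, is higher than that on the shift away from the group path, 0.7 kcal/mol.

B: One last look at the two barriers, this time at the level that supplied the geometries. What stands there?

A: At that level, the barrier in electronic energy above the reactant at its lowest located minimum at B3LYP-D3(BJ)/def2-SVP in the gas phase on the shift away from the group path, 15.8 kcal/mol, is lower than that on the shift onto the substituted carbon path, 20.6 kcal/mol.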